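The forecaster could see the structures of this step and the bonds that change. It could see no number from the calculation. The reaction as drawn is `CC(C)C[C@@H](CO)[N@@H+:9](CC(=O)N1CCc2ccccc2[C@H]1C1CCCCC1)[C@:2](Oc1ccccc1)(OC(C)(C)C)[O-:5].c1c[nH:3][c:8](=[O:7])cc1>>CC(C)C[C@H]([N:9](CC(N1CCc2c(cccc2)[C@H]1C1CCCCC1)=O)[C@:2](OC(C)(C)C)([OH:5])Oc1ccccc1)CO.[n:3]1cccc[c:8]1[OH:7]`.

What happens here is a proton relay via 2-pyridone that turns a zwitterionic tetrahedral adduct into the neutral form.

What does the drawing offer? In the substrate C2 bears four groups: N9, O5, a phenoxy group and a tert-butoxy group. N9 is positively charged and carries H9, while O5 is negatively charged. The pyridone has a six-membered ring in which N3 carries H3 and C8 carries O7. In the products O5 carries the former H3, O7 carries the former H9, and neither N9 nor N3 bears a hydrogen. O5-H3 and H9-O7 form, and N9-H9 and N3-H3 break.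

How high should the barrier be? The forecaster reasoned that the separated charges would make the substrate a very high-energy species. The forecaster reasoned that neutralising them would release far more energy than the tautomer change of the pyridone would cost. It judged that the alkoxide at O5 would remain a powerful base and that N9 would be a fairly acidic ammonium. The forecaster concluded that both transfers would run in the favourable direction. The forecaster expected one concerted event. The barrier would be mostly the cost of compressing the bridged ring and moving the light atoms.

Where should H3 stand at the transition state? The forecaster argued that the driving force pointed to an early transition state. It reasoned that the strong contact with the alkoxide would stretch N3-H3 in the reactant. The forecaster pictured H3 near the middle of the gap between N3 and O5 and slightly closer to N3.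

Now the energies. Behind the energies and geometries stands a neural network potential named OrbMol v2. Energies are gas-phase electronic energy, measured from the minimum on the reactant side, if nothing else is said; at the start of the path the molecules lie together as a single complex.

The step as drawn carries a reaction energy of -5.3 kcal/mol from the first minimum to the last, where the products lie together as one complex. The calculation returns a barrier that comes to 9.7 kcal/mol. The blind forecast of 3.0 kcal/mol for the barrier lay 6.7 kcal/mol too low. The barrier rests on one starting conformer.

What of H9, the proton between N9 and O7? The optimised structures have N9-H9 measuring 1.04 Å at the path's reactant end and N9-H9 at 1.49 Å in the transition state. On the oxygen side they have H9-O7 of length 1.10 Å at the saddle point and H9-O7 at 0.99 Å at the path's product end.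

How far has each bond changed at the saddle point? The Wiberg bond orders were computed with GFN2-xTB. For H9 the values are a bond order of 0.24 for N9-H9 at the saddle and a bond order of 0.60 for H9-O7. For H3 the computed values are a bond order of 0.62 for N3-H3 and a bond order of 0.26 for O5-H3. Among the bonds between carbon, nitrogen and oxygen, the same structure has a bond order of 1.19 for C2-O5, a bond order of 0.86 for N9-C2 and a bond order of 1.27 for O7-C8.

That leaves the lengths around H3. On the pyridone side the geometries give N3-H3 of length 1.03 Å at the path's start and N3-H3 at 1.13 Å in the transition state. The guess of 1.20 Å for N3-H3 ended up 0.07 Å too long. On the side of the substrate, the structures show O5-H3 measuring 0.99 Å in the path's last minimum and O5-H3 at 1.39 Å at the saddle. The guess of 1.32 Å for O5-H3 proved 0.07 Å too short. The potential imitates ωB97M-V with def2-TZVPD. The energy of the saddle point was lowered by three tenths of a kcal/mol, to match DFT on related steps.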